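The forecaster's first thought on seeing the two structures went to the methoxy group on the alkyne and to what it would do to the two alkyne carbons. The step in question is `Fc1ccccc1[C:7]#[N+:2][S-:6].CO[C:8]#[C:9]C>>CO[c:8]1[s:6][n:2][c:7](-c2ccccc2F)[c:9]1C`. The step drawn here, read from left to right, is a 1,3-dipolar cycloaddition of a nitrile sulfide to an alkyne. Partner A is `Fc1ccccc1[C:7]#[N+:2][S-:6]`, which bears N2, S6 and C7, and partner B is `C[C:9]#[C:8]OC`, which bears C8 and C9. In partner B the methoxy group stands on C8 and the methyl group on C9. In partner A the fluorinated aryl ring stands on C7, and N2 links C7 to S6. Two bonds form, C7-C9 and S6-C8. The product holds a five-membered ring.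

What would the forecaster make of the two contacts? The forecaster thought that the oxygen lone pair would push electron density onto C9 and leave C8 with partial positive charge. It reasoned that C7 should be the electrophilic end of partner A, with the positive nitrogen beside it. The forecaster expected C7-C9 to be the strongly polarized contact and to be well advanced at the transition state. It expected S6-C8 to stay the longer contact because sulfur was large and its bonds long.

And the look and height of the transition state? The forecaster judged the orbital match between the two molecules to be good. It expected the closure of the product ring to be very exothermic. The forecaster concluded that the transition state should be early with both new bonds still long. It also expected a low barrier above the separated molecules.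

Now the calculation. How many stages does the path have? The path has a single stage.

How long are the two contacts at the saddle point? The optimised structure has a C7-C9 distance of 2.42 Å at the transition state. The forecast of 2.25 Å for C7-C9 was 0.17 Å too short. The second contact comes out as an S6-C8 distance of 2.60 Å. The forecast of 2.65 Å for S6-C8 was 0.05 Å too long, which counts as a hit. The closed ring has a C7-C9 distance of 1.44 Å at the product end of the path and an S6-C8 distance of 1.74 Å.

How far have the bonds come by the saddle point? The charges are IAO charges and the bond orders are of Wiberg's kind, in the IAO basis, at B3LYP-D3(BJ)/def2-SVP. The new contacts carry a C7-C9 bond order of 0.19 at the transition state and an S6-C8 bond order of 0.23. The two multiple bonds of the reacting ends stand at a C7-N2 bond order of 2.18 and a C9-C8 bond order of 2.45. C7-C9 has covered 16% of the way to its product bond order, and S6-C8 has covered 21% of the way to its product bond order. S6-C8 and C7-C9 are about equally far along at the transition state. On average the two forming bonds stand at 18% of their change in bond order at the transition state. The blind forecast that the transition state would be early holds: the transition state is early.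

What do the frontier orbitals of the separate partners look like? Partner A comes with the HOMO of partner A at -5.8 eV at B3LYP-D3(BJ)/def2-SVP and the LUMO of partner A at -2.1 eV at B3LYP-D3(BJ)/def2-SVP. Partner B comes with the HOMO of partner B at -6.2 eV at B3LYP-D3(BJ)/def2-SVP and the LUMO of partner B at 1.5 eV at B3LYP-D3(BJ)/def2-SVP. Across the pair, the gap from the HOMO of partner A to the LUMO of partner B at B3LYP-D3(BJ)/def2-SVP, 7.3 eV, is larger than the gap from the HOMO of partner B to the LUMO of partner A at B3LYP-D3(BJ)/def2-SVP, 4.1 eV.

Which way has charge moved by the saddle point? Partner A has given up 0.07 e of charge at the transition state, and partner B has taken up 0.07 e of charge at the transition state. On S6 the path starts with a charge of -0.10 e on S6 at the reactant end of the path and reaches a charge of 0.07 e on S6 at the transition state. On C9 it starts with a charge of -0.14 e on C9 at the reactant end of the path and reaches a charge of -0.18 e on C9 at the transition state.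

Energies come next. What follows is enthalpy at ωB97M-V/def2-TZVP on geometries from B3LYP-D3(BJ)/def2-SVP in the gas phase wherever nothing else is named, with each barrier counted from the separated molecules. The whole step comes to a reaction energy of -89.9 kcal/mol in enthalpy between the separate, relaxed molecules of the two sides at ωB97M-V/def2-TZVP//B3LYP-D3(BJ)/def2-SVP in the gas phase.

What does it cost to bring the two partners into the geometry of the saddle point, and what comes back from their contact? The electronic distortion energy of partner B at B3LYP-D3(BJ)/def2-SVP in the gas phase, 12.2 kcal/mol, is smaller than that of partner A, 13.7 kcal/mol. The 13.7 kcal/mol of electronic energy to distort partner A, the 12.2 kcal/mol of electronic energy to distort partner B and the electronic interaction energy of -15.5 kcal/mol between them add up to the barrier of 10.4 kcal/mol in electronic energy above the separated molecules at B3LYP-D3(BJ)/def2-SVP in the gas phase.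

What does a surrounding continuum do to that barrier? Going from the gas phase to the SMD (solvation model based on density) continuum model of acetonitrile at B3LYP-D3(BJ)/def2-SVP, in electronic energy, raises the barrier, counted from the separated molecules, by 2.4 kcal/mol. For the other solvent, going from the gas phase to the SMD (solvation model based on density) continuum model of toluene at B3LYP-D3(BJ)/def2-SVP, in electronic energy, raises the barrier, counted from the separated molecules, by 2.3 kcal/mol.

How high is the barrier, then, across the functionals? Keeping the structures of the saddle point and of the minima on both sides as B3LYP-D3(BJ)/def2-SVP gave them, the barrier in enthalpy above the separated molecules in the gas phase is 10.8 kcal/mol at B3LYP-D3(BJ)/def2-SVP, 16.1 kcal/mol at M06-2X/def2-TZVP, 12.5 kcal/mol at PBE0-D3(BJ)/def2-TZVP, 15.8 kcal/mol at ωB97X-D/6-311+G(d,p) and 13.7 kcal/mol at ωB97M-V/def2-TZVP. The blind forecast of 11.0 kcal/mol for the barrier in enthalpy above the separated molecules at ωB97M-V/def2-TZVP//B3LYP-D3(BJ)/def2-SVP in the gas phase was 2.7 kcal/mol too low.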